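Study notes, one step, groups first. In `CC(C)(C)[C:6]#[N+:1][N-:9]C`, C6 carries a tert-butyl group and is triply bonded to N1, which has the formal positive charge and no substituent of its own. N9, bonded to N1, has the formal negative charge and carries a methyl group. In `FC[C:4]#[CH:7]`, C4 carries a fluoromethyl group and is triply bonded to C7, the terminal carbon with its one hydrogen.

The step as drawn: `CC(C)(C)[C:6]#[N+:1][N-:9]C.FC[C:4]#[CH:7]>>CC(C)(C)[c:6]1[n:1][n:9](C)[cH:7][c:4]1CF`. As drawn, from left to right, this step is a 1,3-dipolar cycloaddition of a nitrile imine to an alkyne. Two bonds form, C6-C4 and N9-C7, so C6, N1, N9, C7 and C4 close up into a ring. The product is drawn with a ring of five atoms. The methyl group stays on a ring nitrogen, the tert-butyl group and the fluoromethyl group stand on neighbouring ring carbons, and the hydrogen stands on the ring carbon next to the methylated nitrogen. C6-N1 and C4-C7, triple as drawn on the left, sit inside that ring on the right. N1 stands between C6 and N9 and still has no substituent.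

Now the path, with two conventions to note. For the energies, unless the sentence names something else, read every energy as electronic energy at B3LYP-D3(BJ)/def2-SVP in the gas phase and every barrier as measured from the complex of the two partners. For the bonds, by bond order is meant the Wiberg bond order in the IAO basis, by charge the IAO charge.

The atoms to look at are C6 and C4, then N9 and C7: the point at 1% of the stretch of the path in which the bonds change has an electronic energy at B3LYP-D3(BJ)/def2-SVP in the gas phase of 4.6 kcal/mol above the complex of the two partners, with 2.71 Å for C6-C4 (bond order 0.07), 2.54 Å for N9-C7 (0.09).

How high is the climb from the complex? In the calculation it comes out as a 7.0 kcal/mol barrier in electronic energy above the complex of the two partners at B3LYP-D3(BJ)/def2-SVP in the gas phase, beside a 9.0 kcal/mol barrier in electronic energy above the complex of the two partners at ωB97M-V/def2-TZVP//B3LYP-D3(BJ)/def2-SVP in the gas phase.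

Where does the transition state lie? 21% of the stretch of the path in which the bonds change lies before the transition state.

And how far have the bond changes come there? Judged by how far the bond changes have come at the transition state, 16% on average (under 40% early, over 60% late), the transition state is early; the per cent of the stretch says where it lies on the way, which is another measure.

The path runs in one stage.

Now the same two pairs again, C6 with C4 and N9 with C7: the point at 75% of the stretch of the path in which the bonds change has an electronic energy at B3LYP-D3(BJ)/def2-SVP in the gas phase of 60.3 kcal/mol below the complex of the two partners, with 1.73 Å for C6-C4 (bond order 1.01), 1.50 Å for N9-C7 (1.08).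

The point at 75% of that stretch is not the path's end: its energy stands 47.1 kcal/mol above the minimum at the product end of the path. The calculation finds a reaction energy that comes to -107.4 kcal/mol in electronic energy between the minima at the two ends of the path at B3LYP-D3(BJ)/def2-SVP in the gas phase.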